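The methylthio member: `CS[C@@H]1C[C@:9]2(C)[N:4]=[CH:2][C@H:7]1[N:6]=[N:3]2>>CS[C@@H]1C[C:9](C)=[N:4][CH:2]=[CH:7]1.[N:6]#[N:3]`

The cyclopropyl member: `C[C@:9]12C[C@H](C3CC3)[C@H:7]([CH:2]=[N:4]1)[N:6]=[N:3]2>>C[C:9]1=[N:4][CH:2]=[CH:7][C@@H](C2CC2)C1.[N:6]#[N:3]`

As drawn, from left to right, either reaction is a retro-Diels-Alder loss of dinitrogen from the bridged adduct of an azine and an alkene or allene.

A single substituent separates the two structures: the methylthio member carries a methylthio group, bonded through sulfur, on the ring carbon where the cyclopropyl member carries a cyclopropyl group, bonded through one of its three ring carbons. The rest of the drawing is common to both. Each reactant is a bicycle with C9 and C7 at its bridgeheads, and C9 also bears a methyl group. Three bridges of two atoms each join these bridgeheads: one of N3 and N6, one of N4 and C2, and one of a methylene on C9 and the substituted carbon on C7. In both reactions C9-N3 and N6-C7 break, and N3 and N6 leave as dinitrogen, with a triple bond between them. In the remaining ring, C9-N4 rises to a double bond, C7-C2 rises to a double bond, and C2-N4 drops to a single bond. The changed group stands on the carbon next to C7, an atom that loses a bond. The second product of each reaction is a six-membered ring of five carbons and N4, with the methyl group on C9 and the changed group on its original carbon.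

The level B3LYP-D3(BJ)/def2-SVP and the gas phase apply to every barrier here; which barrier is the lower is said only for gaps over 1.0 kcal/mol; one set of geometries, from B3LYP-D3(BJ)/def2-SVP, serves both kinds of energy, and the harmonic frequencies come from there too; the zero of both barriers is the reactant at its lowest located minimum; 298.15 K and 1 atm, ideal gas, are the conditions of the free energies.

For the methylthio member the barrier in electronic energy is 6.0 kcal/mol, for the cyclopropyl member it is 7.3 kcal/mol; the methylthio member's is the lower by 1.3 kcal/mol.

In free energy the barrier is 4.4 kcal/mol for the methylthio member and 5.0 kcal/mol for the cyclopropyl member, a gap of 0.6 kcal/mol: too close to call.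

With the change of the kind of energy the methylthio member's barrier moves by -1.6 kcal/mol and the cyclopropyl member's by -2.3 kcal/mol; with its sign, as the cyclopropyl member's barrier less the methylthio member's, the gap reads +1.3 kcal/mol and then +0.6 kcal/mol: a move of 0.7 kcal/mol.

Across 416 counted pairs of 385 reactions in this class, barriers move by 2.2 kcal/mol in the median, gaps by 0.1 kcal/mol, each taken without its sign; in eight of ten pairs the gap moves by 0.3 kcal/mol at most; of the 71 pairs with a called gap in electronic energy the order is the same in free energy for 44, the other way round for none and too close to call for 27; this pair is one of those counted.

As for a further pair of this class, carry the gap over from electronic energy to free energy unchanged and allow 0.3 kcal/mol, which covers eight cases of ten; a barrier by itself moves by 2.2 kcal/mol in the median, at least twice as far as a gap (0.1 kcal/mol); the 0.3 kcal/mol comes from the spread of the gaps' moves and says nothing of the error of the harmonic treatment.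

Here the gap moves by 0.7 kcal/mol, which is beyond the allowance of 0.3 kcal/mol; the pair's order, called in electronic energy, comes too close to call in free energy.

How often such an estimate holds was counted on some computed cases of the class; for further cases it may hold less often.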